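A discussion of this case has to begin with what was available before any calculation. The forecaster had the structures, the bonds that change, the level, the medium and the question; it had no number from the calculation, neither an energy nor a distance. Whether the path had one stage or more, how the charges moved, and how far each bond had come at the saddle point could not be read from the drawing.

The reactant, `[C-:7]#[N+:4][c:9]1cccc(Br)c1`, is a benzene ring with two substituents, a bromine atom and an isocyano group, and one ring carbon lies between the two carbons that carry them. The isocyano group is attached through N4 to the ring carbon C9, and C7 is the terminal atom, bonded only to N4. Formally, N4 carries a positive charge and C7 a negative one. In the product, `[N:4]#[C:7][c:9]1cccc(Br)c1`, C9 is bonded to C7, and N4 has become the terminal atom of a cyano group. C9-C7 forms and C9-N4 breaks. The step drawn here, read from left to right, is a rearrangement of an isocyanide to a nitrile.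

The forecaster pictured a unimolecular shift in which C9 slides along the carbon-nitrogen unit. At the saddle point, C9 was expected to bridge that unit roughly symmetrically. The forecaster reasoned that the carbon-nitrogen triple bond would stay intact throughout. The forecaster thought that the main cost of the step would lie in the bridged geometry. The forecaster judged that the bromine atom would have hardly any influence on the barrier, since it would not conjugate directly with C9. The forecaster inferred a figure for the barrier from these considerations. For the transition state, C9-C7 was expected to remain stretched beyond a normal single bond. C9-N4 was expected to be stretched to a point between a bond and nothing. Both distances should be comparable in a bridged structure, and the forecaster concluded that the transition state would be central.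

The energies come next. The level is ωB97M-V/def2-TZVP//B3LYP-D3(BJ)/def2-SVP in the gas phase and the energies are given in electronic energy, unless something else is named; a barrier is counted from the reactant at its lowest located minimum. Between the two molecules the calculation places a reaction energy of -19.5 kcal/mol in electronic energy between the separate, relaxed molecules of the two sides at ωB97M-V/def2-TZVP//B3LYP-D3(BJ)/def2-SVP in the gas phase. The step itself has a barrier in electronic energy above the reactant at its lowest located minimum at ωB97M-V/def2-TZVP//B3LYP-D3(BJ)/def2-SVP in the gas phase that comes to 37.3 kcal/mol. The blind forecast of 38.0 kcal/mol for the barrier in electronic energy above the reactant at its lowest located minimum at ωB97M-V/def2-TZVP//B3LYP-D3(BJ)/def2-SVP in the gas phase came out 0.7 kcal/mol too high, which counts as a hit.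

The geometry of the path is the next question. Along the path the bonds change in one stage. C9-N4 is the bond that breaks. The optimised structures show C9-N4 at 1.38 Å at the reactant end of the path. Next comes C9-N4 at 1.78 Å at the transition state. The forecast of 1.80 Å for C9-N4 came out 0.02 Å too long, which counts as a hit.

C9-C7 is the new bond. The calculation has C9-C7 at 1.44 Å at the product end of the path. Along the path it also locates C9-C7 at 1.64 Å at the transition state. The forecast of 1.85 Å for C9-C7 came out 0.21 Å too long.

The electronic description of the three reacting atoms completes the account. Charges are IAO charges and bond orders are Wiberg bond orders in the IAO basis, at B3LYP-D3(BJ)/def2-SVP. For N4 the computed values are a charge of -0.10 e on N4 at the reactant end of the path and a charge of -0.17 e on N4 at the transition state. For C9 they are a charge of 0.10 e on C9 at the reactant end of the path and a charge of 0.10 e on C9 at the transition state. For C7 they are a charge of -0.06 e on C7 at the reactant end of the path and a charge of -0.06 e on C7 at the transition state.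

The bonding at the saddle point can then be stated directly, with a bond order of 0.68 for C9-C7 and a bond order of 0.45 for C9-N4. C9-C7 has covered 62% of the way to its product bond order, and C9-N4 has covered 58% of the way to its product bond order. The two forming and breaking bonds have made 60% of their change in bond order on average. On the position of the saddle point along the path, the blind forecast that the transition state would be central does not hold: this is a late transition state.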